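`[H]/[N:8]=[C:2](\C)N.N=[C:3]=[N:9][NH:7]N`

The reacting atoms close a ring of six: C2, C3, N9, N7, H7 and N8. Two molecules supply them. The amidine `[H]/[N:8]=[C:2](\C)N` contributes the C2-N8 double bond, with a methyl group and an amino group on C2. The second molecule, `N=[C:3]=[N:9][NH:7]N`, contributes the other four atoms. C3 is its central carbon, doubly bonded on one side to an unlabelled imine nitrogen and on the other to N9. N9 is singly bonded to N7, and N7 carries H7 and a terminal amino group. The product is `[H]/N=[C:3](\[N:9]=[N:7]\N)[C:2](C)(N)[NH2:8]`.

Reading around the ring gives the list of changes. C2-C3 forms and joins the two molecules through carbon. N8-H7 forms, while N7-H7 breaks, so H7 passes from one nitrogen to the other across the ring. C2-N8 drops to a single bond, which leaves C2 with four single bonds and N8 as an amino nitrogen. N9-N7 rises to a double bond, and C3-N9 drops to a single bond. The unlabelled imine group on C3 is drawn the same on both sides.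

The drawn structures leave several questions open. Does the transfer of H7 run alongside the closing of the carbon-carbon bond, or do the two events come one after the other? Where on the path does the transition state lie? How high is the barrier?

For what comes next, by bond order is meant the Wiberg bond order in the IAO basis. As to the energies, energies are given in electronic energy at B3LYP-D3(BJ)/def2-SVP in the gas phase, unless something else is named, and a barrier is counted from the complex of the two partners.

The path is followed from the reactant end, and the thing to look at near its middle is the position of H7 between its two nitrogens, set against the distance between the two carbons. The calculation gives the following: at 49% of the stretch of the path in which the bonds change the electronic energy at B3LYP-D3(BJ)/def2-SVP in the gas phase is 23.5 kcal/mol above the complex of the two partners, with C2-C3 at 2.18 Å (bond order 0.36), N8-H7 at 1.06 Å (0.79), N7-H7 at 1.77 Å (0.11).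

On the sequence of the two events, along the path C2-C3 lags behind N8-H7. The breaking bond to hydrogen can be asked about in the same way, and along the path N7-H7 changes before C2-C3.

The location of the saddle point is the next question, and in the calculation the transition state comes at 31% of the stretch of the path in which the bonds change. The calculation gives for the climb a barrier of 26.7 kcal/mol in electronic energy above the complex of the two partners at B3LYP-D3(BJ)/def2-SVP in the gas phase. A single-point energy on the same geometries gives a barrier of 34.6 kcal/mol in electronic energy above the complex of the two partners at ωB97M-V/def2-TZVP//B3LYP-D3(BJ)/def2-SVP in the gas phase.

What remains is the product end of the path, where the point of interest is the carbon-carbon distance and the energy that goes with it. There, at 98% of the stretch of the path in which the bonds change the electronic energy at B3LYP-D3(BJ)/def2-SVP in the gas phase is 0.8 kcal/mol above the complex of the two partners, with C2-C3 at 1.63 Å (bond order 0.85), N8-H7 at 1.02 Å (0.90), N7-H7 at 2.12 Å (0.03).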